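The question is how high the barrier of the step `C[C:2]1=[CH:3][CH2:5][C:1](c2c(F)c(F)c(F)c(F)c2F)=[CH:9][CH2:11]1>>C[c:2]1[cH:3][cH:5][c:1](-c2c(F)c(F)c(F)c(F)c2F)[cH:9][cH:11]1.[H][H]` lies and what its transition state looks like. The forecaster could see the structures, the bonds that change, the level and the medium, and it saw no number of the calculation. As drawn, from left to right, this step is a loss of dihydrogen from a cyclohexa-1,4-diene to an arene.

The drawn reactant is a six-membered ring in which C5 and C11 are the two saturated carbons, opposite each other. C5 carries H5 and C11 carries H11. The methyl group stands on C2 and the pentafluorophenyl group on C1, and neither group stands on a carbon that loses hydrogen. C3-C2 and C9-C1 are the two double bonds as drawn. H5-C5 and C11-H11 break, and H5-H11 forms.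

The forecaster reasoned that six electrons would move in a cycle and that no radical or ionic intermediate would form. It argued that the gain of the arene ring would be set against the cost of two carbon-hydrogen bonds paid for one new hydrogen-hydrogen bond, and it mistook those two for strong carbon-hydrogen bonds, though they are doubly allylic and so comparatively weak. The forecaster assumed that the methyl group would be weakly donating and that the pentafluorophenyl group would be withdrawing. It judged that neither group should change the barrier much. It expected the pentafluorophenyl group to gain a little conjugation in the arene and to lower the barrier slightly. From these points the forecaster inferred a single figure for the barrier. The forecaster expected H5-C5 to be strongly stretched at the transition state. It expected H5-H11 to be already well formed at that point. The forecaster judged that the overall step should be close to thermoneutral in electronic energy. It reasoned that the ring would be midway between diene and arene at the transition state. The forecaster concluded that the position would be central.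

Now to the calculation. On the energy scale, barriers are counted from the minimum at the reactant end of the path; unless something else is named they are given in electronic energy, in the gas phase, at ωB97M-V/def2-TZVP//B3LYP-D3(BJ)/def2-SVP. How high is the barrier? Keeping the structures of the saddle point and of the minima on both sides as B3LYP-D3(BJ)/def2-SVP gave them, the barrier in electronic energy above the minimum at the reactant end of the path in the gas phase is 46.3 kcal/mol at B3LYP-D3(BJ)/def2-SVP, 47.0 kcal/mol at B3LYP-D3(BJ)/def2-TZVP, 52.2 kcal/mol at M06-2X/6-31G(d), 51.8 kcal/mol at ωB97X-D/def2-SVP and 50.6 kcal/mol at ωB97M-V/def2-TZVP. The blind forecast of 42.0 kcal/mol for the barrier in electronic energy above the minimum at the reactant end of the path at ωB97M-V/def2-TZVP//B3LYP-D3(BJ)/def2-SVP in the gas phase was 8.6 kcal/mol too low.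

What happens to the lengths? The two breaking bonds begin as H5-C5 measuring 1.10 Å at the reactant end of the path and C11-H11 measuring 1.11 Å. Next in the optimised geometry comes H5-C5 measuring 1.50 Å at the transition state. The forecast of 1.50 Å for H5-C5 was exactly right, which counts as a hit. Its partner on the opposite carbon can be set beside it: H5-C5 at the transition state, 1.50 Å, and C11-H11, 1.51 Å, are about the same. The new bond between the two hydrogens shows H5-H11 measuring 1.03 Å at the transition state. The forecast of 1.00 Å for H5-H11 was 0.03 Å too short, which counts as a hit. The finished molecule of dihydrogen has H5-H11 measuring 0.76 Å at the product end of the path.

Bond orders and charges describe the same structure from another side, and charges are IAO charges and bond orders are Wiberg bond orders in the IAO basis, at B3LYP-D3(BJ)/def2-SVP. For the three bonds that are made or broken, the calculation has a bond order of 0.43 for H5-H11 at the transition state, a bond order of 0.46 for H5-C5 and a bond order of 0.45 for C11-H11. Around C5 the ring has a bond order of 1.20 for C5-C3 and a bond order of 1.16 for C5-C1. Around C11 it has a bond order of 1.16 for C2-C11 and a bond order of 1.21 for C11-C9. The bonds drawn double in the reactant stand at a bond order of 1.66 for C3-C2 and a bond order of 1.62 for C9-C1. The departing hydrogens carry a charge of 0.15 e on H5 at the reactant end of the path and then a charge of 0.03 e on H5 at the transition state, while the partner hydrogen has a charge of 0.13 e on H11 at the reactant end of the path and then a charge of 0.04 e on H11 at the transition state. The ring carbon that gives up H5 has a charge of -0.25 e on C5 at the reactant end of the path and then a charge of -0.15 e on C5 at the transition state. Its counterpart has a charge of -0.25 e on C11 at the reactant end of the path and then a charge of -0.16 e on C11 at the transition state.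

How far have the bonds come? For the new bond, H5-H11 has covered 43% of the way to its product bond order. Of the two breaking bonds, H5-C5 has covered 50% of the way to its product bond order, and C11-H11 has covered 51% of the way to its product bond order. Set side by side, C11-H11 and H5-C5 are about equally far along at the transition state. As for the timing, along the path C11-H11 and H5-C5 change together, and along the path the bonds change in one stage. For the step as a whole, the three forming and breaking bonds have made 48% of their change in bond order on average at the transition state. On the look of the saddle point, the blind forecast that the transition state would be central holds: this is a central transition state.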